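The reactant `C=[C:6]=[C:4]([C:5]#N)[OH:2]` is an allene. Its inner carbon C6 is doubly bonded to a terminal methylene end on one side and to C4 on the other. C4 bears two groups: the hydroxyl group through O2, and the cyano group through its carbon C5. C6 itself bears no substituent.

What has to change to reach the product `[H]/[O+:2]=[C-:4]\[C:6](=C)[C:5]#N`? There the cyano group stands on C6, next to the methylene end, and C4 keeps only O2 and C6 as neighbours. So the cyano carbon moves from one carbon to the adjacent one: C4-C5 breaks and C5-C6 forms. As drawn, C4-C6 drops to a single bond and C4-O2 rises to a double bond, which leaves a formal positive charge on O2 and a formal negative charge on C4. The hydrogen stays on O2 throughout.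

Which shape does the saddle point take? The migrating carbon C5 is held between the carbon it leaves and the carbon it joins, and the reacting atoms C4, C5 and C6 form a ring of three atoms at the saddle point. This saddle point and the minima on both sides of it were optimised at B3LYP-D3(BJ)/def2-SVP in the gas phase.

How high is the climb for such a shift of a cyano group, and what does the product with its separated formal charges cost against the allene? A convention comes before any value: energies are given in electronic energy at B3LYP-D3(BJ)/def2-SVP in the gas phase, unless something else is named, and a barrier is counted from the minimum at the reactant end of the path. For the shift of C5 the optimised structures yield a 61.6 kcal/mol barrier in electronic energy above the minimum at the reactant end of the path at B3LYP-D3(BJ)/def2-SVP in the gas phase. Across the step the same structures show a reaction energy of 25.3 kcal/mol in electronic energy between the minima at the two ends of the path at B3LYP-D3(BJ)/def2-SVP in the gas phase.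

What does the same functional and basis set give once the dispersion term is left out? A single point on each of these structures finds a 62.0 kcal/mol barrier in electronic energy above the minimum at the reactant end of the path at B3LYP/def2-SVP//B3LYP-D3(BJ)/def2-SVP in the gas phase, along with a reaction energy of 26.2 kcal/mol in electronic energy between the minima at the two ends of the path at B3LYP/def2-SVP//B3LYP-D3(BJ)/def2-SVP in the gas phase. Against the geometry's own level, going from B3LYP-D3(BJ)/def2-SVP to B3LYP/def2-SVP//B3LYP-D3(BJ)/def2-SVP, in electronic energy in the gas phase, moves the barrier, counted from the minimum at the reactant end of the path, by 0.4 kcal/mol, which counts as about the same.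

What comes out with another functional and another basis set? Here the single points put the shift of the cyano group at a 64.7 kcal/mol barrier in electronic energy above the minimum at the reactant end of the path at ωB97M-V/def2-TZVP//B3LYP-D3(BJ)/def2-SVP in the gas phase, and the step at a reaction energy of 22.6 kcal/mol in electronic energy between the minima at the two ends of the path at ωB97M-V/def2-TZVP//B3LYP-D3(BJ)/def2-SVP in the gas phase. Set beside the level of the optimisation, going from B3LYP-D3(BJ)/def2-SVP to ωB97M-V/def2-TZVP//B3LYP-D3(BJ)/def2-SVP, in electronic energy in the gas phase, raises the barrier, counted from the minimum at the reactant end of the path, by 3.0 kcal/mol.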